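The reaction as drawn is `c1cc([C:1]#[N+:4][CH-:5][C:2]2=[C:9]([CH3:3])CCC2)co1>>c1cc(/[CH:1]=[N:4]/[CH:5]=[C:2]2/CCC[C:9]2=[CH2:3])co1`. As drawn, from left to right, this step is a [1,6] shift of hydrogen from a methyl group, cis to the dipole on the far carbon of the vinyl group, to the nitrile carbon of a C-vinyl nitrile ylide, giving a 2-azatriene. C1 carries a furan ring, bonded through a ring carbon that is not adjacent to the oxygen, and is triply bonded to N4, which bears the formal positive charge. N4 is joined to C5, a carbon with one hydrogen and the formal negative charge. C5 is bonded to C2, a member of a five-membered all-carbon ring in which C2 and C9 share a double bond and the other three ring atoms are methylene groups. C9 carries the methyl carbon C3, and H3 is one of the three hydrogens on C3. The bond H3-C3 breaks and the new bond H3-C1 forms. C3-C9 rises to a double bond, C2-C5 rises to a double bond, and C9-C2 drops to a single bond. The product carries no formal charges: C1 bears the former H3 and the furan ring and is doubly bonded to N4, and C3 is a methylene end on C9. Geometries from B3LYP-D3(BJ)/def2-SVP; on them electronic energies in the gas phase, barriers from the reactant at its lowest located minimum. From B3LYP-D3(BJ)/def2-SVP to B3LYP-D3(BJ)/def2-TZVP this step's barrier goes from 14.0 kcal/mol to 15.2 kcal/mol: by +1.2 kcal/mol. The moves of 166 steps computed alike in its class have the median +1.4 kcal/mol; eight of ten are found in the span from +1.1 kcal/mol to +1.7 kcal/mol: this step lies inside that span. For a next step computed alike, put the B3LYP-D3(BJ)/def2-TZVP barrier at the B3LYP-D3(BJ)/def2-SVP barrier plus the class's median, allowance 0.3 kcal/mol: in the class itself that held for eight of ten or more of the steps. If nothing is added, this step's barrier at B3LYP-D3(BJ)/def2-SVP is 1.2 kcal/mol off the one at B3LYP-D3(BJ)/def2-TZVP; the median puts the sum at 15.4 kcal/mol, a distance of 0.2 kcal/mol: within the allowance. This step belongs to the 166 steps counted.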